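For the step `O=C(O)c1cccc(Cc2c(-c3ccccc3)nn3cc([S@:1]([CH2:3][CH:4]=[CH2:6])=[O:9])ccc23)n1>>O=C(c1nc(ccc1)Cc1c(nn2cc([S:1][O:9][CH2:6][CH:4]=[CH2:3])ccc21)-c1ccccc1)O`, what is the barrier, and how long are C6-O9 and C3-S1 in the transition state?

From the structures alone the forecaster pictured one cyclic transition state holding S1, O9, C6, C4 and C3. The C3-S1 bond would break there while O9 would attack C6. The forecaster judged that the fused ring on sulfur should act only through S1 and should lower the barrier slightly. It assumed that the carboxylic acid, the pyridine and the phenyl group would be remote spectators. The forecaster reasoned that the polar sulfur-oxygen bond and the weak sulfur-carbon bond would make the shift easy. It concluded that the shift should run at or slightly above room temperature, and that this ease would set its barrier. For the lengths, the forecaster expected C3-S1 to stretch strongly, given the large radius of sulfur. It expected the forming C6-O9 bond to stay long at the saddle point.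

Let us now read the drawn structures again, slowly. In the reactant, S1 carries O9, C3 and the fused ring. In the product, O9 bridges S1 and C6, and C3 and C4 share the double bond. So C6-O9 forms and C3-S1 breaks. Meanwhile S1-O9 falls to a single bond, C4-C3 becomes double and C6-C4 falls to a single bond. In kind, the step is a [2,3]-sigmatropic shift of an allyl sulfoxide.

Now we can ask about the energy, and the setting has to be named for that. The scale is gas-phase electronic energy, from the reactant-side minimum. The origin of structures and energies is OrbMol v2, which is a neural network potential. For this step the computation yields a 25.1 kcal/mol barrier. The blind forecast of 20.0 kcal/mol for the barrier came out 5.1 kcal/mol too low. This step carries a reaction energy of -0.6 kcal/mol, between the path's two minima. The barrier comes from one starting conformer.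

Next comes the state of the bonds at the saddle point. Bond orders are Wiberg's, taken from GFN2-xTB. The new bond and the breaking bond show a C6-O9 bond order of 0.35 at the transition state and a C3-S1 bond order of 0.35. Three further bonds stand at an S1-O9 bond order of 1.60, a C4-C3 bond order of 1.51 and a C6-C4 bond order of 1.44.

Now take the lengths, one bond at a time, and keep the values of each bond together. The bond that breaks comes up now. The computed structures have C3-S1 at 1.83 Å at the path's start, next to C3-S1 measuring 2.43 Å at the saddle point. The guess of 2.38 Å for C3-S1 came out 0.05 Å too short. Then we turn to the bond that forms. The optimised structures have C6-O9 of length 1.44 Å at the path's product end, next to C6-O9 measuring 2.01 Å at the saddle. The forecast of 2.10 Å for C6-O9 ended up 0.09 Å too long. The potential was built to copy ωB97M-V/def2-TZVPD. A shift fitted to DFT on like steps lowered the energy of the saddle point by three tenths of a kcal/mol. The sign of the gas-phase reaction energy is no guide to solution, where an allylic sulfoxide is as a rule favoured over its sulfenate, though less so with an electron-poor ring on sulfur.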